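Which bonds change in the step below, and what margin belongs on the barrier of a further step of its class? In `C[C:4]#[N+:8][CH2-:5]` a methyl group sits on C4, C4 is triply bonded to N8, and N8 carries the methylene end C5; N8 bears the formal positive charge and C5 the formal negative one. In `CCO[C:1](C)=[CH2:7]` C1 bears an ethoxy group and a methyl group, and its double bond runs to C7, a methylene end. The product drawn is `CCO[C@@:1]1(C)[C:4](C)=[N:8][CH2:5][CH2:7]1`.

As drawn, from left to right, this step is a 1,3-dipolar cycloaddition of a nitrile ylide to an alkene.

Two new bonds form: C4-C1 joins the methyl-bearing end of the ylide to the carbon with the ethoxy group, and C5-C7 joins the two methylene ends. C1-C7 drops to a single bond. The product holds a new five-membered ring of C1, C4, N8, C5 and C7. In that ring, the triple bond of the ylide has become a double bond from C4 to N8, the two formal charges are gone, and C1 is a stereocentre bearing the ethoxy and methyl groups.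

In this class two molecules meet at the saddle point; its barriers here are measured from the separated molecules, at B3LYP-D3(BJ)/def2-SVP, on that level's own geometries and harmonic frequencies, each gas ideal at 1 atm, 298.15 K. To the electronic barrier are added the changes in zero-point energy and thermal enthalpy and the entropy term, which is minus the temperature times the change in entropy. This step's barrier: 8.8 kcal/mol in electronic energy, 21.6 kcal/mol in free energy; the correction is +12.8 kcal/mol. By itself the entropy term is +12.5 kcal/mol: two molecules that moved freely are one unit at the saddle point, and that motion is now vibration. In the 111 steps counted for this class the median correction is +13.1 kcal/mol, four in five from +12.6 kcal/mol to +13.8 kcal/mol; this step's correction lies inside that range. With 13.1 kcal/mol added, the electronic barrier met the barrier in free energy within 0.7 kcal/mol in at least four of five counted steps; the same serves for a further step of the class. Here: 8.8 kcal/mol plus 13.1 kcal/mol makes 21.9 kcal/mol, against 21.6 kcal/mol computed: 0.3 kcal/mol apart, inside the margin.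

How often such an estimate holds was counted on some computed cases of the class; for further cases it may hold less often.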